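The forecaster saw the drawn structures, the bonds that change, the level and the medium, and it saw no number of the calculation. The reaction as drawn is `c1c(c(F)ccc1-c1nc2c(ccnc2N2CCC[N:4](CC2)CC2CC2)[nH]1)F.C(=C)[CH2:9][Br:7]>>C=C[CH2:9][N@+:4]1(CC2CC2)CCCN(c2nccc3[nH]c(-c4ccc(F)c(F)c4)nc23)CC1.[Br-:7]`. The substrate holds a seven-membered ring with two nitrogen atoms. N4 is the ring nitrogen that bears the cyclopropylmethyl group, and C9 is the methylene carbon of the allyl bromide that carries Br7. N4-C9 forms and C9-Br7 breaks. Two neutral molecules stand on the left, and a cation with a positive N4 and a bromide anion stand on the right. The change drawn is a halide displacement at carbon by a tertiary amine.

The forecaster reasoned that the charges appearing between two neutral partners would have to be paid for by their mutual attraction alone. That cost should push the barrier up. The vinyl group should stabilise the transition state by overlap with the p-like orbital at C9. Bromide should be a good leaving group. N4 was thought to be a reasonably basic amine, and its alkyl groups should help to support positive charge. The forecaster thought that the three carbon arms on N4 would keep it from closing in on C9 as tightly as a small amine would. The forecaster expected a clearly stretched C9-Br7 in the transition state, and it reasoned that this stretch would reflect considerable ionisation. N4-C9 should remain longer than a finished ammonium bond, and the forecaster reasoned that the allylic stabilisation would add to this. The forecaster concluded with one figure for the barrier and one length for each of these two bonds.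

The origin of both geometries and energies is OrbMol v2, which is a neural network potential. Gas-phase electronic energy is meant, measured from the complex of the two partners, if nothing else is said. The step faces a 28.4 kcal/mol barrier. The blind forecast of 18.0 kcal/mol for the barrier was 10.4 kcal/mol too low. A single starting conformer stands behind the barrier.

Wiberg bond orders and charges are from GFN2-xTB. The computed geometry shows N4-C9 with a bond order of 0.35 at the saddle and C9-Br7 with a bond order of 0.45. The allyl bromide has C9-Br7 measuring 1.96 Å at the path's start. The optimised structure then has C9-Br7 at 2.56 Å in the transition structure. The guess of 2.47 Å for C9-Br7 proved 0.09 Å too short. The cation carries an N4-C9 separation of 1.52 Å at the product end of the path, and beside it stands N4-C9 measuring 2.01 Å at the transition state. The forecast of 2.08 Å for N4-C9 ended up 0.07 Å too long. The potential imitates ωB97M-V/def2-TZVPD.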